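Which bonds change in `CC(=O)[C:6](C)=[CH2:1].C[CH:3](C)[CH3:8]>>C[C:3](C)=[CH2:8].CC(=O)[CH:6](C)[CH3:1]`, and what barrier do two kinds of calculation give for it?

Two bonds have to form, H3-C6 and H8-C1, and two have to break, C3-H3 and C8-H8. In the same step C3-C8 rises to a double bond and C6-C1 drops to a single bond. What is called its class here: steps of two public data sets, computed anew, whose bonds form, break and change in order between the same elements and in the same pattern as this one's.

Now take the molecules one at a time. The unsaturated ketone `[CH2:1]=[C:6](C)C(C)=O` comes first. Its carbon-carbon double bond joins C1, a terminal methylene carbon with two hydrogens, to C6, which also carries a methyl group and an acetyl group. The carbonyl group of that acetyl group has no bond on the list of changes. Its partner `C[CH:3](C)[CH3:8]` is isobutane. The central carbon, C3, bears H3, C8 and two further methyl groups, and C8 is itself a methyl carbon, carrying H8 and two further hydrogens. Every species is neutral as drawn.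

Isobutane gives up one hydrogen from each of two neighbouring carbons, and the ketone takes one onto each of its two alkene carbons: H3 passes from C3 to C6, and H8 from C8 to C1. At the saddle point the reacting atoms form a ring of six atoms: C3, H3, C6, C1, H8 and C8.

New in the products are the double bond of isobutene, `[CH2:8]=[C:3](C)C`, with C8 now a methylene end, and, in the saturated ketone `CC(=O)[CH:6](C)[CH3:1]`, a C6 that bears one hydrogen beside its methyl and acetyl groups and a C1 that is now a methyl group.

Both barriers are electronic energies in the gas phase, counted from the separated molecules, on geometries from B3LYP-D3(BJ)/def2-SVP. This step's barrier reads 49.0 kcal/mol at M06-2X/def2-TZVP and 49.5 kcal/mol at ωB97M-V/def2-TZVP, a move by +0.5 kcal/mol. The class's own record, 71 steps computed alike: a median move of +0.4 kcal/mol, eight of ten from -0.2 kcal/mol to +1.1 kcal/mol: this step lies inside that span. The class's median move, +0.4 kcal/mol, is small: what counts on a next step of this class computed alike is the allowance: the barrier at M06-2X/def2-TZVP with the median added came within 0.7 kcal/mol of the barrier at ωB97M-V/def2-TZVP in eight of ten or more of these steps. This step's own sum, 49.4 kcal/mol, misses its barrier at ωB97M-V/def2-TZVP by 0.1 kcal/mol: within the allowance; with nothing added the two barriers lie 0.5 kcal/mol apart; this step is one of the 71 steps counted.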